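Five atoms make up the ring in which the bonds change, and the drawing labels them: `C=CC[N:7]=[N+:4]=[N-:9].c1coc([C:5]#[CH:8])c1>>C=CC[n:7]1[n:4][n:9][c:5](-c2ccco2)[cH:8]1`. Reading this as a synthetic chemist, I begin with who is joined to whom. N7, N4 and N9 are the three nitrogens of the azide chain, and the allyl group hangs on N7. C5 and C8 are the two carbons of the alkyne: C5 carries the furan ring and C8 carries a hydrogen. The new bonds are N7-C8 and N9-C5, and they close the triazole ring of the product. The allyl double bond and the furan ring are drawn alike on both sides.

The step drawn here, read from left to right, is a 1,3-dipolar cycloaddition of an azide to an alkyne.

A few things are open before any energy appears. How high is the saddle point between the two molecules and the product? When somebody quotes me "the barrier" of this step, which of several numbers am I being handed, and how far apart do those numbers lie? And where does the step end up?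

To have one place to start from, the level is ωB97M-V/def2-TZVP//B3LYP-D3(BJ)/def2-SVP in the gas phase, the energies are given in electronic energy and a barrier is counted from the separated molecules, unless something else is named. The step has a barrier of 17.9 kcal/mol above the separated molecules, in electronic energy at ωB97M-V/def2-TZVP//B3LYP-D3(BJ)/def2-SVP in the gas phase. Every barrier from here on belongs to that same saddle point. The structures stay put, and what moves is the way the energy is counted.

Zero-point energy is the first correction on the list, and with it the step shows a barrier of 18.7 kcal/mol above the separated molecules, in electronic energy with zero-point energy at ωB97M-V/def2-TZVP//B3LYP-D3(BJ)/def2-SVP in the gas phase. Enthalpy comes next, and the calculation places the step at a barrier of 18.3 kcal/mol above the separated molecules, in enthalpy at ωB97M-V/def2-TZVP//B3LYP-D3(BJ)/def2-SVP in the gas phase.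

The free energy of activation is the gap in free energy between the saddle point and the starting molecules, the quantity a chemist carries into a rate estimate. With every vibration treated as harmonic, the step carries a barrier of 31.2 kcal/mol above the separated molecules, in free energy (harmonic, 1 atm) at ωB97M-V/def2-TZVP//B3LYP-D3(BJ)/def2-SVP in the gas phase. A separate treatment of the low modes brings a barrier of 32.0 kcal/mol above the separated molecules, in free energy (low modes after Grimme, 1 atm) at ωB97M-V/def2-TZVP//B3LYP-D3(BJ)/def2-SVP in the gas phase.

The standard state is the last choice to look at. For the harmonic treatment, the other standard state brings a barrier of 29.3 kcal/mol above the separated molecules, in free energy (harmonic, 1 M) at ωB97M-V/def2-TZVP//B3LYP-D3(BJ)/def2-SVP in the gas phase. For the low-mode treatment, the same choice brings a barrier of 30.1 kcal/mol above the separated molecules, in free energy (low modes after Grimme, 1 M) at ωB97M-V/def2-TZVP//B3LYP-D3(BJ)/def2-SVP in the gas phase.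

That leaves the far end of the path, the triazole itself. The step shows a reaction energy that comes to -73.5 kcal/mol between the minima at the two ends of the path, in electronic energy at ωB97M-V/def2-TZVP//B3LYP-D3(BJ)/def2-SVP in the gas phase. The calculation also shows a reaction energy that comes to -71.4 kcal/mol between the minima at the two ends of the path, in electronic energy at B3LYP-D3(BJ)/def2-SVP in the gas phase.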